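`Fc1c(F)c(F)c(-c2cc[n:3]cc2)c(F)c1F.C[C:6](=[O:2])[O:4][OH:5]`

N3-O5 and H5-O2 have to form, and O5-H5 and O5-O4 have to break, in this reaction: `Fc1c(F)c(F)c(-c2cc[n:3]cc2)c(F)c1F.C[C:6](=[O:2])[O:4][OH:5]>>Fc1c(F)c(F)c(-c2cc[n+:3]([O-:5])cc2)c(F)c1F.C[C:6]([OH:2])=[O:4]`.

The step drawn here, read from left to right, is an oxidation of a pyridine at nitrogen to its N-oxide by a peracid.

The pyridine is `Fc1c(F)c(F)c(-c2cc[n:3]cc2)c(F)c1F`. Its six-membered ring holds N3, which is bonded to two ring carbons, bears no hydrogen and carries no formal charge. The ring carbon opposite N3 is bonded to another six-membered ring, a benzene ring with a fluorine on each of its five remaining carbons. The peracid is `C[C:6](=[O:2])[O:4][OH:5]`. In it C6 bears a methyl group, is double-bonded to O2 and is single-bonded to O4. O4 is bonded to O5, and O5 carries H5 at the end of that chain. O5 passes from O4 to N3, and H5 passes from O5 to O2. At C6, C6-O2 drops to a single bond and O4-C6 rises to a double bond. In the N-oxide, `[O-:5][n+:3]1ccc(-c2c(F)c(F)c(F)c(F)c2F)cc1`, N3 bears a formal positive charge, and O5, bonded to N3 alone, bears a formal negative charge. The other product is acetic acid, `C[C:6](=[O:4])[OH:2]`, in which O2 is the hydroxyl oxygen carrying the former H5 and O4 is the carbonyl oxygen.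

The geometries are those optimised in the gas phase, and a solvent model enters by single-point energies on them; barriers are heights above the separated molecules; barriers are told in electronic energy, at B3LYP-D3(BJ)/def2-SVP. This step's barrier is 13.5 kcal/mol in the gas phase and 8.4 kcal/mol in a conductor-like polarizable continuum model of acetonitrile, and the shift is -5.1 kcal/mol. Taking the 56 counted steps of the class together, this change of medium moves the barrier by -4.6 kcal/mol in the median; -5.3 kcal/mol to -3.6 kcal/mol covers eight of ten steps; this step belongs to those counted and lies within that span. Turning to a further step of this class, take 4.6 kcal/mol off its barrier in the gas phase to estimate the one in the conductor-like model of acetonitrile, the margin being 1.0 kcal/mol, the farthest that the span runs from its median; that margin is on the change of medium alone. This step's barrier by the rule is 13.5 kcal/mol less 4.6 kcal/mol, which is 8.9 kcal/mol; the barrier computed in the conductor-like model of acetonitrile is 8.4 kcal/mol, a distance of 0.5 kcal/mol, inside the margin; with nothing taken off the gap would be 5.1 kcal/mol.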